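Question: which bonds have to be made and broken in the step `CS[C:8](=[S:9])[O:1][C@H:5](C=O)[CH2:6]C(F)(F)F>>CS[C:8]([SH:9])=[O:1].O=C/[CH:5]=[CH:6]/C(F)(F)F`, and what does each side of it consist of?

The step drawn here, read from left to right, is a Chugaev elimination.

H6-S9 has to be made, and H6-C6 and C5-O1 have to be broken. The left side is one molecule, a xanthate ester. Its C8 bears the thione sulfur S9, a methylthio group and O1, and O1 links C8 to C5. C5 is a stereocentre carrying a hydrogen, a formyl group and C6. C6 is a methylene carbon carrying H6, a second hydrogen and a trifluoromethyl group. In the transition state H6, S9, C8, O1, C5 and C6 form a ring of six atoms. The right side is two molecules. H6 passes from C6 to S9. In the sulfur-bearing product S9 is a thiol sulfur on C8, and O1, parted from C5, is the carbonyl oxygen on C8: O1-C8 rises to a double bond and C8-S9 drops to a single bond. The other product is an aldehyde in which C6-C5 rises to a double bond, with the formyl group on C5 and the trifluoromethyl group on C6 trans across it as drawn.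

Reaction energies are differences between the separate, relaxed molecules of the two sides; all energies are electronic energies in the gas phase; both levels are run on one set of geometries, from B3LYP-D3(BJ)/def2-SVP. This step's reaction energy is 13.4 kcal/mol at M06-2X/def2-TZVP and 12.4 kcal/mol at ωB97M-V/def2-TZVP: a shift of -1.0 kcal/mol. Over 224 counted steps of this class, the median shift is -0.8 kcal/mol, with eight of ten between -1.3 kcal/mol and -0.3 kcal/mol; this step is among those counted and lies inside that span. For a further step of this class, the class's rule gives that step's reaction energy at ωB97M-V/def2-TZVP as the one at M06-2X/def2-TZVP less 0.8 kcal/mol, with a margin of 0.5 kcal/mol, that span's farthest reach from its median; the margin is on the shift between the two levels alone, not on how accurate either level is; 0.5 kcal/mol of margin on a median of 0.8 kcal/mol is more than half: what carries to a further step is the direction of the shift more than its size. Applied to this step, the rule turns 13.4 kcal/mol into 12.6 kcal/mol (less 0.8 kcal/mol); at ωB97M-V/def2-TZVP the calculation gives 12.4 kcal/mol, 0.2 kcal/mol away, inside the margin; the rule aside, 1.0 kcal/mol separates the value at M06-2X/def2-TZVP from the value at ωB97M-V/def2-TZVP.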